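A: Start on the left of `C[N+:4]([B-:3](F)(F)[CH2:7][C:6](c1c(F)c(F)c(F)c(F)c1F)=[CH2:9])=[CH2:1]>>C[N:4]([B:3](F)F)[CH2:1][CH2:9][C:6](c1c(F)c(F)c(F)c(F)c1F)=[CH2:7]`. B3 carries two fluorines, the methylene C7 and N4. N4 carries a methyl group and the methylene C1, which is drawn double to it, with a plus charge on N4 and a minus charge on B3. C7 is bonded to C6, and C6 carries the pentafluorophenyl group and the terminal methylene C9.

B: And on the right?

A: C9 is now bonded to C1, and C7 is joined to C6 by a double bond. B3 keeps its two fluorines and N4, and neither boron nor nitrogen has a formal charge.

B: Which bonds change, then, as drawn?

A: C9-C1 forms and C7-B3 breaks. C6-C7 rises to a double bond. C9-C6 and N4-C1 each drop to a single bond.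

B: The step drawn here, read from left to right, is a transfer of the allyl group from boron to the imine carbon within the adduct of an allylborane with an imine, over a ring of six, giving an aminoborane.

A: Where was the geometry found?

B: The saddle point and the minima on both sides were optimised at B3LYP-D3(BJ)/def2-SVP in the gas phase. Every other level is a single point on those geometries. At the saddle point, the reacting atoms form a ring of six atoms, in a chair.

A: Two questions are open. How high is the barrier, and how far does the number differ from level to level?

B: We need the convention for the energies. Unless something else is named, barriers are counted from the reactant at its lowest located minimum and given in electronic energy, in the gas phase, at B3LYP-D3(BJ)/def2-SVP.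

A: For the step itself, the calculation arrives at a barrier of 7.1 kcal/mol at B3LYP-D3(BJ)/def2-SVP in the gas phase, in electronic energy, above the reactant at its lowest located minimum. Between the two ends of the step lies a reaction energy of -23.8 kcal/mol at B3LYP-D3(BJ)/def2-SVP in the gas phase, in electronic energy, between the reactant and the product, each at its lowest located minimum.

B: Take the other basis set next. What does B3LYP-D3(BJ)/6-31G(d) give on those geometries?

A: The saddle point comes out at a barrier of 6.5 kcal/mol at B3LYP-D3(BJ)/6-31G(d)//B3LYP-D3(BJ)/def2-SVP in the gas phase, in electronic energy, above the reactant at its lowest located minimum. For the ends of the step, there is a reaction energy of -24.1 kcal/mol at B3LYP-D3(BJ)/6-31G(d)//B3LYP-D3(BJ)/def2-SVP in the gas phase, in electronic energy, between the reactant and the product, each at its lowest located minimum.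

B: How large is the shift against the geometry's own level?

A: From B3LYP-D3(BJ)/def2-SVP to B3LYP-D3(BJ)/6-31G(d)//B3LYP-D3(BJ)/def2-SVP the barrier, counted from the reactant at its lowest located minimum, moves by 0.6 kcal/mol: the two values count as about the same; both barriers are in electronic energy in the gas phase.

B: Now the levels that carry plain B3LYP/def2-SVP and B3LYP/6-31G(d) in their names. What about the def2-SVP case?

A: Here the calculation has a barrier of 8.6 kcal/mol at B3LYP/def2-SVP//B3LYP-D3(BJ)/def2-SVP in the gas phase, in electronic energy, above the reactant at its lowest located minimum. The ends of the step are separated by a reaction energy of -21.3 kcal/mol at B3LYP/def2-SVP//B3LYP-D3(BJ)/def2-SVP in the gas phase, in electronic energy, between the reactant and the product, each at its lowest located minimum.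

B: And its shift?

A: From B3LYP-D3(BJ)/def2-SVP to B3LYP/def2-SVP//B3LYP-D3(BJ)/def2-SVP the barrier, counted from the reactant at its lowest located minimum, rises by 1.5 kcal/mol; both barriers are in electronic energy in the gas phase.

B: That leaves the last single point. What are its two energies?

A: The saddle point stands at a barrier of 8.0 kcal/mol at B3LYP/6-31G(d)//B3LYP-D3(BJ)/def2-SVP in the gas phase, in electronic energy, above the reactant at its lowest located minimum. The step as a whole comes to a reaction energy of -21.6 kcal/mol at B3LYP/6-31G(d)//B3LYP-D3(BJ)/def2-SVP in the gas phase, in electronic energy, between the reactant and the product, each at its lowest located minimum.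

B: And the shift there?

A: From B3LYP-D3(BJ)/def2-SVP to B3LYP/6-31G(d)//B3LYP-D3(BJ)/def2-SVP the barrier, counted from the reactant at its lowest located minimum, moves by 0.9 kcal/mol: the two values count as about the same; both barriers are in electronic energy in the gas phase.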